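What could the forecaster see, and what was hidden from it? It saw the drawn reactant `[H]/N=[C:2](/CN)[C:5](=[O:6])[NH:3]O`, the two products `[O+:6]#[C-:5]` and `[H]/N=[C:2](/CN)[NH:3]O`, and the list of bonds that change. It saw no energy, no distance and no bond order. The drawing itself says this much: the carbonyl carbon C5 stands between C2 and N3, and it carries O6. For carbon monoxide to leave, C5-C2 breaks and N3-C5 breaks, while N3-C2 forms. The three reacting atoms C2, C5 and N3 make a ring of three atoms at the transition state.

From there the forecaster reasoned toward a barrier. It reasoned that two sigma bonds to the carbonyl carbon are given up and that the return is one new single bond plus the multiple bond of the departing diatomic, so the climb should be costly. The forecaster thought the imine nitrogen on C2 would steady the developing bond through the emerging amidine conjugation. It reasoned that N3, with its lone pair and its hydroxyl group, should migrate readily. The barrier was therefore expected to stay short of the extreme. On geometry, the forecaster pictured N3 bridging both carbons at the saddle point. The new bond to C2 was expected to be still stretched there, and the old carbon-carbon bond should already be extended as the diatomic leaves. The forecaster concluded that the transition state would be late, since both old bonds were thought to be advanced.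

What has to be known to test the geometry? The distances around the small ring, taken one bond at a time. For the migrating nitrogen, the optimised saddle point has an N3-C2 distance of 1.61 Å at the transition state, and the path ends with an N3-C2 distance of 1.39 Å at the product end of the path. The blind forecast of 1.85 Å for N3-C2 at the transition state is 0.24 Å longer than the calculated value.

What of the bond that ties the carbonyl carbon to C2? The calculation starts from a C5-C2 distance of 1.52 Å at the reactant end of the path and arrives at a C5-C2 distance of 1.49 Å at the transition state. On this second distance: the forecast of 2.05 Å for C5-C2 is 0.56 Å longer than the calculated value.

That leaves the third side of the ring. Here the reactant minimum has an N3-C5 distance of 1.38 Å at the reactant end of the path, and the saddle point has an N3-C5 distance of 1.95 Å at the transition state.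

Distances alone do not say how much bonding is left, and a second measure is needed. A word on definitions: charges are IAO charges and bond orders are Wiberg bond orders in the IAO basis. In these terms, the bond order of C5-C2 at the transition state, 0.94, is larger than that of N3-C5, 0.36. How far has each bond travelled? N3-C5 has made 70% of its change in bond order at the transition state, and N3-C2 has made 61% of its change in bond order. For the carbon-carbon bond, C5-C2 has made 0% of its change in bond order. As for the sequence, along the path N3-C5 changes before C5-C2, and along the path N3-C2 changes before C5-C2. The carbonyl group itself shows C5-O6 with a bond order of 2.20 at the transition state. Over the whole set, on average the three forming and breaking bonds stand at 44% of their change in bond order. Where on the path does that put the saddle point? The blind forecast that the transition state would be late does not hold: the saddle point is central.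

Now the height of the climb, which needs a convention: what follows is electronic energy at B3LYP-D3(BJ)/def2-SVP in the gas phase wherever nothing else is named, with each barrier counted from the minimum at the reactant end of the path. Does the choice of functional matter for the answer? A first single-point check on the same structures yields a 70.8 kcal/mol barrier in electronic energy above the minimum at the reactant end of the path at ωB97M-V/def2-TZVP//B3LYP-D3(BJ)/def2-SVP in the gas phase. A second one yields a 71.3 kcal/mol barrier in electronic energy above the minimum at the reactant end of the path at M06-2X/def2-TZVP//B3LYP-D3(BJ)/def2-SVP in the gas phase. The level that optimised the geometries has a 72.7 kcal/mol barrier in electronic energy above the minimum at the reactant end of the path at B3LYP-D3(BJ)/def2-SVP in the gas phase. Set against that number, the blind forecast of 52.0 kcal/mol for the barrier in electronic energy above the minimum at the reactant end of the path at B3LYP-D3(BJ)/def2-SVP in the gas phase lies 20.7 kcal/mol under the calculated value.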